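Student: How high is the barrier when `C=C(C(C)=O)C(N)O` turns itself into `C=C(C(N)=O)C(C)O`, and what does the transition state look like?

Tutor: Let me begin with what somebody thought who had only the two drawings. The forecaster reasoned that one hydrogen would travel as a hydride from carbon to carbon while the hydroxyl hydrogen would cross as a proton from oxygen to oxygen. The forecaster argued that the hydride would have to pass between two carbons attached to the same alkene carbon, and that such a tight four-centre passage should be costly. The proton was thought to have the more comfortable route, around a wider ring. The forecaster judged that the amino group would push electron density toward the carbon giving up the hydride, and that the amide and alcohol in the product should lie below the starting ketone and carbinolamine. From that energy balance it reasoned that the transition state would be early. In the forecaster's view the price of the hydride passage should still keep the barrier up. For the proton it expected the old bond to oxygen to be stretched yet still the closer contact, and it expected the new contact to be the more distant one.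

Now read the drawings yourself. In `C=C([C:8](C)=[O:4])[CH:9](N)[OH:3]` the carbon C9 carries the amino group, the hydrogen H9 and the hydroxyl group made of O3 and H3. The ketone carbon C8 carries a methyl group and O4. Both C9 and C8 are attached to the same alkene carbon. On the way to `C=C([CH:8](C)[OH:4])[C:9](N)=[O:3]`, C9-H9 breaks and C8-H9 forms, O3-H3 breaks and O4-H3 forms. C9-O3 rises to a double bond, and C8-O4 drops to a single bond.

Take the proton's old bond to begin with. The optimised structures have O3-H3 measuring 0.97 Å at the reactant end of the path and O3-H3 measuring 1.05 Å at the transition state. On this length, the forecast of 1.12 Å for O3-H3 came out 0.07 Å too long, which counts as a hit. The new bond to the ketone oxygen comes next: the saddle point shows O4-H3 measuring 1.49 Å, and the finished alcohol has O4-H3 measuring 0.98 Å at the product end of the path. The blind forecast of 1.35 Å for O4-H3 at the transition state came out 0.14 Å too short, which counts as a hit.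

The other hydrogen sits between its two carbons, with C9-H9 measuring 1.72 Å and C8-H9 measuring 1.67 Å.

Lengths say where the atoms are; how far each bond has changed needs another quantity. A note on terms: bond orders are Wiberg bond orders in the IAO basis and charges are IAO charges, at B3LYP-D3(BJ)/def2-SVP. On that scale, C9-H9 stands at 66% of its change in bond order at the transition state, and C8-H9 stands at 35% of its change in bond order. For the proton, O3-H3 stands at 24% of its change in bond order, and O4-H3 stands at 22% of its change in bond order. As for the sequence, along the path C9-H9 changes before O3-H3, and along the path O3-H3 and O4-H3 change together. On average the four forming and breaking bonds stand at 37% of their change in bond order at the transition state. Regarding the place of the saddle point along the path, the blind forecast that the transition state would be early holds: the saddle point is early.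

The charge on the travelling hydrogen can be followed too: the calculation assigns 0.12 e on H9 at the reactant end of the path and -0.14 e on H9 at the transition state.

That leaves your question about the energies. The convention comes ahead of them: unless something else is named, an energy here is an electronic energy at M06-2X/def2-TZVP on geometries from B3LYP-D3(BJ)/def2-SVP in the gas phase, and a barrier is counted from the minimum at the reactant end of the path. Between the two ends, the calculation finds a reaction energy in electronic energy between the minima at the two ends of the path at M06-2X/def2-TZVP//B3LYP-D3(BJ)/def2-SVP in the gas phase that comes to -12.6 kcal/mol. For the climb itself, the geometry's own method yields a barrier of 51.7 kcal/mol in electronic energy above the minimum at the reactant end of the path at B3LYP-D3(BJ)/def2-SVP in the gas phase. A second functional returns a barrier of 58.1 kcal/mol in electronic energy above the minimum at the reactant end of the path at ωB97M-V/def2-TZVP//B3LYP-D3(BJ)/def2-SVP in the gas phase. The value that answers you is a barrier of 59.0 kcal/mol in electronic energy above the minimum at the reactant end of the path at M06-2X/def2-TZVP//B3LYP-D3(BJ)/def2-SVP in the gas phase. Against that figure, the blind forecast of 38.0 kcal/mol for the barrier in electronic energy above the minimum at the reactant end of the path at M06-2X/def2-TZVP//B3LYP-D3(BJ)/def2-SVP in the gas phase came out 21.0 kcal/mol too low.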